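Six reacting atoms make up the ring at the saddle point, the ring in which every bond of this step changes, and the reaction as drawn names all of them but the hydrogen that moves: `CC(C)[C@@H:2](C)[CH2:6][O:9][CH:3]=[O:4]>>CC(C)[C:2](C)=[CH2:6].[O:9]=[CH:3][OH:4]`.

The step drawn here, read from left to right, is an ester pyrolysis (syn elimination of an acid from a carboxylic or carbonic ester).

What is the starting molecule? It is a formate ester, `CC(C)[C@@H:2](C)[CH2:6][O:9][CH:3]=[O:4]`, and it is the sole reactant. O9 is the ester oxygen and links C6 to C3. C3 carries one hydrogen and a double bond to O4.

What sits at the two carbons of the alkyl part? C6 is a methylene carbon, bonded to O9 and to C2. C2 is a stereocentre, and it bears H2, a methyl group, an isopropyl group and C6.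

Which atoms make up the ring at the saddle point, taken in turn? H2 stands between C2 and O4, and the path from C2 runs on through C6, O9 and C3 to O4. The hydrogen on C3 and the groups on C2 stand outside this ring of six.

What happens on the carbon side? H2-C2 breaks, C6-O9 breaks, and C2-C6 rises to a double bond. This gives the alkene `[CH2:6]=[C:2](C)C(C)C`, in which C6 is a terminal methylene carbon and C2 bears the methyl group and the isopropyl group and is no stereocentre.

What happens on the oxygen side? H2-O4 forms, O9-C3 rises to a double bond, and C3-O4 drops to a single bond. This gives formic acid, `[O:9]=[CH:3][OH:4]`, with the former H2 on O4 and with O9 as its carbonyl oxygen.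

Counted from the reactant at its lowest located minimum; in this class one molecule passes through the saddle point; all at B3LYP-D3(BJ)/def2-SVP in the gas phase, the geometries and harmonic frequencies too. Added here is the change in zero-point energy, the energy that a molecule's vibrations keep even at absolute zero. 49.1 kcal/mol in electronic energy, 44.0 kcal/mol with zero-point energy: a correction of -5.1 kcal/mol. In the 208 reactions counted for this class the median correction is -4.7 kcal/mol, four in five from -5.1 kcal/mol to -4.2 kcal/mol. What to try on a further reaction of the class: take off 4.7 kcal/mol, allow a margin of 0.5 kcal/mol; at least four cases in five stayed inside that. What the median correction gives here, 44.4 kcal/mol, misses the computed 44.0 kcal/mol by 0.4 kcal/mol: inside the margin.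

How often such an estimate holds was counted on some computed cases of the class; for further cases it may hold less often.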